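Look at the groups around the reacting atoms in `O=C(/C=C/c1ccc(O)c(O)c1O)O[C@@H]1C[C:5](O)C[C@@H](O)[C@H]1O.N#C[CH:6]=[CH2:8]>>N#C[CH:6][CH2:8][C@@:5]1(O)C[C@@H](O)[C@@H](O)[C@H](OC(=O)/C=C/c2ccc(O)c(O)c2O)C1`. In the substrate, C5 is a ring carbon with a hydroxyl group on it and a methylene group on each side. In the acrylonitrile, C6 bears the cyano group and C8 is the bare methylene end. The new bond is C5-C8, and C8-C6 becomes single. The change drawn is an attack of a carbon radical on an alkene with an acceptor group.

The forecaster reasoned that the hydroxyl lone pairs would make C5 a strongly nucleophilic radical. The cyano group should lower the alkene's empty orbital, and that polar match should lower the barrier. The hydroxyl groups might hold the acrylonitrile by its cyano group in the gas phase. Losing some of that binding at the saddle point should raise the barrier. An exothermic addition with a good polar match should have an early transition state with a long forming bond. The forecaster judged that the tertiary C5 would make that distance slightly longer.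

The alkene in the reactants shows a C8-C6 separation of 1.33 Å at the reactant end. The optimised transition state has a C5-C8 separation of 2.33 Å in the transition state and a C8-C6 distance of 1.36 Å at the saddle point. The guess of 2.33 Å for C5-C8 turned out right to the printed digit. In the product, the computation shows C5-C8 at 1.54 Å at the product end of the path and a C8-C6 distance of 1.49 Å in the path's last minimum.

A neural network potential named OrbMol v2 provided the energies and geometries. Turning to the energy, gas-phase electronic energy is meant, counted from the complex of the two partners. The climb to the transition state comes out as a barrier of 4.9 kcal/mol. The blind guess of 7.0 kcal/mol for the barrier proved 2.1 kcal/mol too high. The step closes with a reaction energy that comes to -24.3 kcal/mol from the first minimum to the last. Only one starting conformer and arrangement of the partners was followed. The potential was trained to match ωB97M-V in def2-TZVPD.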